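Take the step as drawn: `C[C:4]#[N+:7][CH-:10]/[C:8](C)=[C:3](/c1ccc(Br)cc1)[CH3:9]>>C/[CH:4]=[N:7]/[CH:10]=[C:8](/C)[C:3](c1ccc(Br)cc1)=[CH2:9]`. What sits around the reacting atoms? C4 carries a methyl group and a triple bond to N7. N7 bears a formal positive charge, and C10 beside it a formal negative one. C10 is joined to C8, which carries a methyl group and a double bond to C3. C3 holds a bromophenyl ring and the methyl carbon C9, and H9 is one of the hydrogens on C9.

The step drawn here, read from left to right, is a [1,6] shift of hydrogen from a methyl group, cis to the dipole on the far carbon of the vinyl group, to the nitrile carbon of a C-vinyl nitrile ylide, giving a 2-azatriene.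

In the drawing, H9-C9 breaks and H9-C4 forms. C9-C3 rises to a double bond, C3-C8 drops to a single bond, C8-C10 rises to a double bond and C4-N7 drops from a triple to a double bond.

What is open for you now? How high is the saddle point between these two structures? Which number do you mean when you say "the barrier"? And where does the count begin?

Let us fix the convention: unless something else is named, barriers are counted from the reactant at its lowest located minimum and given in electronic energy, in the gas phase, at ωB97M-V/def2-TZVP//B3LYP-D3(BJ)/def2-SVP. On that convention the step has a 13.8 kcal/mol barrier above the reactant at its lowest located minimum, in electronic energy at ωB97M-V/def2-TZVP//B3LYP-D3(BJ)/def2-SVP in the gas phase.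

Now go through the kinds of energy. What about zero-point energy? The calculation places the saddle point at an 11.6 kcal/mol barrier above the reactant at its lowest located minimum, in electronic energy with zero-point energy at ωB97M-V/def2-TZVP//B3LYP-D3(BJ)/def2-SVP in the gas phase. Pass on to enthalpy and you have a 10.7 kcal/mol barrier above the reactant at its lowest located minimum, in enthalpy at ωB97M-V/def2-TZVP//B3LYP-D3(BJ)/def2-SVP in the gas phase. And free energy? Here the step shows a 13.3 kcal/mol barrier above the reactant at its lowest located minimum, in free energy (harmonic, 1 atm) at ωB97M-V/def2-TZVP//B3LYP-D3(BJ)/def2-SVP in the gas phase. Treat the low modes after Grimme and the figure becomes a 12.8 kcal/mol barrier above the reactant at its lowest located minimum, in free energy (low modes after Grimme, 1 atm) at ωB97M-V/def2-TZVP//B3LYP-D3(BJ)/def2-SVP in the gas phase.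

And with the functional used for the geometries?

The barrier, counted from the reactant at its lowest located minimum, moves by 1.0 kcal/mol when free energy (low modes after Grimme, 1 atm) takes the place of electronic energy at B3LYP-D3(BJ)/def2-SVP in the gas phase: the two values count as about the same.

What remains is the standard state. The standard state is the reference pressure or concentration to which a free energy refers, and for a dissolved species that reference is a fixed concentration, the molar one. On that footing the harmonic treatment comes to a 13.3 kcal/mol barrier above the reactant at its lowest located minimum, in free energy (harmonic, 1 M) at ωB97M-V/def2-TZVP//B3LYP-D3(BJ)/def2-SVP in the gas phase. With the low modes after Grimme you read a 12.8 kcal/mol barrier above the reactant at its lowest located minimum, in free energy (low modes after Grimme, 1 M) at ωB97M-V/def2-TZVP//B3LYP-D3(BJ)/def2-SVP in the gas phase.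

From where do you count? There is one reactant here, so separated partners play no part. The path has a starting point of its own at its reactant end, and from there the step has a 12.5 kcal/mol barrier above the minimum at the reactant end of the path, in electronic energy at ωB97M-V/def2-TZVP//B3LYP-D3(BJ)/def2-SVP in the gas phase.

Where does the step lead? The step has a reaction energy of -26.6 kcal/mol between the minima at the two ends of the path, in electronic energy at ωB97M-V/def2-TZVP//B3LYP-D3(BJ)/def2-SVP in the gas phase. It shows a reaction energy of -20.5 kcal/mol between the minima at the two ends of the path, in electronic energy at B3LYP-D3(BJ)/def2-SVP in the gas phase.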